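Note to self on this one. The forecaster had the structures, the list of bonds that change, the level, the medium and the question. It had no number from the calculation: no energy, no length, no charge.

The step as drawn: `C/[CH:5]=[S+:2]/[O-:6].CC(C)C(=O)[CH:4]=[CH2:7]>>CC(C)C(=O)[C@H:4]1[C@@H:5](C)[S:2][O:6][CH2:7]1`.

The step drawn here, read from left to right, is a 1,3-dipolar cycloaddition of a sulfine (a thiocarbonyl oxide) to an alkene.

Partner A is `C/[CH:5]=[S+:2]/[O-:6]`, which bears S2, C5 and O6, and partner B is `[CH2:7]=[CH:4]C(=O)C(C)C`, which bears C4 and C7.

Reading the drawing first. In partner A, S2 sits between C5 and O6, with the formal positive charge on S2 and the formal negative charge on O6. C5 bears a methyl group and one hydrogen. In partner B, C4 is the alkene carbon attached to the isopropyl ketone, and C7 is the methylene end. Two bonds form, C5-C4 and O6-C7, and they close a five-membered ring in which S2 and O6 stay bonded to each other. C5-S2 drops to a single bond, and so does C4-C7. In the product, C4 carries the ketone and C5 keeps its methyl group.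

Now the forecast, from those structures alone. The forecaster reasoned that the carbonyl would pull density out of the alkene. It reasoned that C7 would be the electrophilic end of that alkene. It thought O6 would be the nucleophilic end of partner A. The oxygen-carbon contact should therefore be the shorter of the two at the transition state, and the carbon-carbon contact should stay considerably longer. The forecaster judged that the methyl group and the ketone would add some cost and little electronic help. It concluded that the barrier would be moderate. The transition state should sit midway along the path.

Now the calculation. It locates an endo saddle point with a single imaginary frequency of 420i cm-1 and with the ketone's carbonyl group s-trans to the C4-C7 double bond, and the path runs in one stage.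

How long are the two contacts there? The carbon-carbon one comes out with C5-C4 measuring 2.35 Å at the transition state. The forecast of 2.30 Å for C5-C4 came out 0.05 Å too short, which counts as a hit.

The optimised structure has O6-C7 measuring 1.95 Å. The forecast of 2.05 Å for O6-C7 came out 0.10 Å too long, which counts as a hit.

For scale, the path ends with C5-C4 measuring 1.57 Å at the product end of the path and O6-C7 measuring 1.43 Å.

How far have the bonds come? By bond order is meant the Wiberg bond order in the IAO basis, by charge the IAO charge, at B3LYP-D3(BJ)/def2-SVP. The saddle point has a bond order of 0.31 for C5-C4 at the transition state and a bond order of 0.45 for O6-C7. The three remaining bonds on the list stand at a bond order of 1.34 for C5-S2, a bond order of 1.42 for C4-C7 and a bond order of 1.09 for S2-O6. C5-C4 stands at 32% of its change in bond order, and O6-C7 stands at 46% of its change in bond order. On average the two forming bonds stand at 39% of their change in bond order. The blind forecast that the transition state would be central does not hold: the transition state is early.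

On the motion across the saddle point, C5-C4 makes up 46% of the stretching of the two forming bonds in the imaginary mode.

Charges next, atom by atom. O6 starts with a charge of -0.80 e on O6 at the reactant end of the path and carries a charge of -0.66 e on O6 at the transition state. C7 starts with a charge of -0.24 e on C7 at the reactant end of the path and carries a charge of -0.15 e on C7 at the transition state. C5 starts with a charge of -0.35 e on C5 at the reactant end of the path and carries a charge of -0.24 e on C5 at the transition state. C4 starts with a charge of -0.18 e on C4 at the reactant end of the path and carries a charge of -0.24 e on C4 at the transition state.

The frontier orbitals of the free molecules: partner A has the HOMO of partner A at -6.7 eV at B3LYP-D3(BJ)/def2-SVP and the LUMO of partner A at -2.0 eV at B3LYP-D3(BJ)/def2-SVP. Partner B has the HOMO of partner B at -6.8 eV at B3LYP-D3(BJ)/def2-SVP and the LUMO of partner B at -1.8 eV at B3LYP-D3(BJ)/def2-SVP. The gap from the HOMO of partner A to the LUMO of partner B at B3LYP-D3(BJ)/def2-SVP, 5.0 eV, and the gap from the HOMO of partner B to the LUMO of partner A at B3LYP-D3(BJ)/def2-SVP, 4.8 eV, are about the same.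

Energies at last. Barriers are counted from the complex of the two partners; unless something else is named they are given in electronic energy, in the gas phase, at ωB97M-V/def2-TZVP//B3LYP-D3(BJ)/def2-SVP.

What do the partners pay to reach their saddle-point shapes? The electronic distortion energy of partner B at B3LYP-D3(BJ)/def2-SVP in the gas phase, 8.6 kcal/mol, is smaller than that of partner A, 13.2 kcal/mol. Against that stands an electronic interaction energy of -18.9 kcal/mol between the two distorted partners at the transition state at B3LYP-D3(BJ)/def2-SVP in the gas phase. The 13.2 kcal/mol of electronic energy to distort partner A, the 8.6 kcal/mol of electronic energy to distort partner B and the electronic interaction energy of -18.9 kcal/mol between them add up to the barrier of 2.9 kcal/mol in electronic energy above the separated molecules at B3LYP-D3(BJ)/def2-SVP in the gas phase.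

The step as a whole comes with a reaction energy of -24.3 kcal/mol in electronic energy between the minima at the two ends of the path at ωB97M-V/def2-TZVP//B3LYP-D3(BJ)/def2-SVP in the gas phase.

And the climb itself? The calculation gives a barrier of 21.6 kcal/mol in electronic energy above the complex of the two partners at ωB97M-V/def2-TZVP//B3LYP-D3(BJ)/def2-SVP in the gas phase. The blind forecast of 16.0 kcal/mol for the barrier in electronic energy above the complex of the two partners at ωB97M-V/def2-TZVP//B3LYP-D3(BJ)/def2-SVP in the gas phase came out 5.6 kcal/mol too low.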